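Let us start with what sits on the reacting atoms in `COC(=O)C[C:4]#[N+:2][S-:5].C=CC[CH:1]=[CH2:6]>>C=CC[C@@H:1]1[S:5][N:2]=[C:4](CC(=O)OC)[CH2:6]1`. On the left, C4 carries a methylene, and that methylene carries the methyl ester group. Next to C4 stands N2 with its formal positive charge, and at the far end S5 has the formal negative charge. On the right, C1 carries an allyl group, while C6 is a bare terminal methylene. Two bonds form, C4-C6 and S5-C1, while C6-C1 drops to a single bond and C4-N2 drops from a triple to a double bond. The product as drawn holds a five-membered ring.

As drawn, from left to right, this step is a 1,3-dipolar cycloaddition of a nitrile sulfide to an alkene.

What could we say before any calculation? The forecaster reasoned that a nitrile sulfide is a weakly bound dipole of high energy. Such a dipole should therefore add readily even to an unactivated alkene. The forecaster expected only a slight effect from the ester group and from the allyl group. For the reaction energy, the forecaster reasoned that two new single bonds replace one pi bond of the alkene and one weak pi bond of the dipole. It reasoned that the unstable dipole ends up as an ordinary ring. The reaction energy should therefore be strongly negative.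

Now we want numbers, and one convention comes with them. Barriers are counted from the separated molecules; unless something else is named they are given in electronic energy, in the gas phase, at ωB97M-V/def2-TZVP//B3LYP-D3(BJ)/def2-SVP. The calculation places the saddle point at a barrier of 6.0 kcal/mol in electronic energy above the separated molecules at ωB97M-V/def2-TZVP//B3LYP-D3(BJ)/def2-SVP in the gas phase. The blind forecast of 13.0 kcal/mol for the barrier in electronic energy above the separated molecules at ωB97M-V/def2-TZVP//B3LYP-D3(BJ)/def2-SVP in the gas phase came out 7.0 kcal/mol too high.

Let us walk through the kinds of energy on the board. Zero-point energy gives us a barrier of 7.4 kcal/mol in electronic energy with zero-point energy above the separated molecules at ωB97M-V/def2-TZVP//B3LYP-D3(BJ)/def2-SVP in the gas phase. Next to it we write a barrier of 6.7 kcal/mol in enthalpy above the separated molecules at ωB97M-V/def2-TZVP//B3LYP-D3(BJ)/def2-SVP in the gas phase. Free energy brings a barrier of 21.1 kcal/mol in free energy (harmonic, 1 atm) above the separated molecules at ωB97M-V/def2-TZVP//B3LYP-D3(BJ)/def2-SVP in the gas phase.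

The treatment of low modes after Grimme places each vibration's entropy between that of a harmonic oscillator and that of a free rotor, closer to the rotor the softer the vibration, while zero-point energy and enthalpy stay harmonic. With that treatment we have a barrier of 21.4 kcal/mol in free energy (low modes after Grimme, 1 atm) above the separated molecules at ωB97M-V/def2-TZVP//B3LYP-D3(BJ)/def2-SVP in the gas phase. Changing the standard state, we reach a barrier of 19.2 kcal/mol in free energy (harmonic, 1 M) above the separated molecules at ωB97M-V/def2-TZVP//B3LYP-D3(BJ)/def2-SVP in the gas phase. The same change under the Grimme treatment leaves us at a barrier of 19.5 kcal/mol in free energy (low modes after Grimme, 1 M) above the separated molecules at ωB97M-V/def2-TZVP//B3LYP-D3(BJ)/def2-SVP in the gas phase.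

Every count so far starts from the separated molecules. The two partners also form a complex at the reactant end of the path, and that gives us a second place to start. From this complex we find a barrier of 13.0 kcal/mol in electronic energy above the complex of the two partners at ωB97M-V/def2-TZVP//B3LYP-D3(BJ)/def2-SVP in the gas phase. On the same footing, free energy comes to a barrier of 15.8 kcal/mol in free energy (harmonic, 1 atm) above the complex of the two partners at ωB97M-V/def2-TZVP//B3LYP-D3(BJ)/def2-SVP in the gas phase. With the Grimme treatment we get a barrier of 15.0 kcal/mol in free energy (low modes after Grimme, 1 atm) above the complex of the two partners at ωB97M-V/def2-TZVP//B3LYP-D3(BJ)/def2-SVP in the gas phase.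

How far apart do the two zeros lie? Counted from the complex of the two partners the barrier in electronic energy at B3LYP-D3(BJ)/def2-SVP in the gas phase is 9.7 kcal/mol higher than counted from the separated molecules. Keep basis-set superposition in mind: with a double-zeta basis, partners that sit close use each other's basis functions, so the complex and the saddle point both come out a few kcal/mol too low relative to the separated molecules.

Now, where does the step lead? The path ends with a reaction energy of -49.9 kcal/mol in electronic energy between the minima at the two ends of the path at ωB97M-V/def2-TZVP//B3LYP-D3(BJ)/def2-SVP in the gas phase. The same pair of minima shows a reaction energy of -41.4 kcal/mol in electronic energy between the minima at the two ends of the path at B3LYP-D3(BJ)/def2-SVP in the gas phase. We also write down a reaction energy of -57.8 kcal/mol in electronic energy between the separate, relaxed molecules of the two sides at ωB97M-V/def2-TZVP//B3LYP-D3(BJ)/def2-SVP in the gas phase. The blind forecast of -49.0 kcal/mol for the reaction energy in electronic energy between the separate, relaxed molecules of the two sides at ωB97M-V/def2-TZVP//B3LYP-D3(BJ)/def2-SVP in the gas phase came out 8.8 kcal/mol too high.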